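Study notes on one step, drawn as `Cl[C:5]1=[CH:3]C[CH:8]=[CH:7]1.COc1ccccc1[CH:6]=[O:2]>>COc1ccccc1[C@H:6]1[C@@H:3]2C[C@@H:8]([CH:7]=[C:5]2Cl)[O:2]1`.

The forecaster thought at once that the carbonyl carbon C6 would be the electrophilic end of the aldehyde. As drawn, from left to right, this step is a hetero-Diels-Alder reaction of a diene with a heterodienophile. Partner A is `Cl[C:5]1=[CH:3]C[CH:8]=[CH:7]1`, which bears C3, C5, C7 and C8, and partner B is `COc1ccccc1[CH:6]=[O:2]`, which bears O2 and C6.

Reading the drawing: in partner A, C3 and C5 are joined by a double bond, and so are C7 and C8, with a methylene carbon linking C3 to C8. Chlorine stands on C5. In partner B the aldehyde carbon C6 stands on a benzene ring, with a methoxy group on the neighbouring ring position. Two bonds form, C3-C6 and C8-O2. In the product C3 and C8 are linked three ways: through the methylene carbon, through C5 and C7, and through C6 and O2. On paper C5-C7 rises to a double bond, C3-C5 drops to a single bond, C7-C8 drops to a single bond and C6-O2 drops to a single bond.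

The forecaster reasoned that C3 should be the more nucleophilic end of the diene. It reasoned that the chlorine on C5 could push lone-pair density along the double bond onto C3, even though chlorine should also withdraw inductively. From that pairing one would expect C3-C6 to be well advanced at the transition state. The forecaster expected C8-O2 to lag behind, with O2 still largely a carbonyl oxygen. The forecaster expected a clearly longer distance for C8-O2 than for C3-C6 at the transition state.

The barrier came from a separate line of thought. The forecaster judged that a carbonyl group would be a poor dienophile toward an unactivated diene. It reasoned that the electronegative oxygen and the strong carbonyl pi bond should both work against the addition. The forecaster thought the aryl group would help only a little, since the ortho methoxy group should donate into the ring and leave the carbonyl slightly less electrophilic. It assumed that the addition would have no acid catalysis to lean on. The forecaster reasoned that the methylene bridge would keep the diene locked in its reactive planar conformation, and it judged that this would help only in part. The forecaster inferred its barrier figure from these points. The forecaster concluded that the transition state would be central overall, with one bond well on its way and the other trailing.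

On to the calculation. Its transition state is endo, and the reacting atoms form a ring of six atoms. The saddle point has a single imaginary frequency of 558i cm-1, and the path runs in one stage.

Take C3-C6. The optimised structure has a C3-C6 distance of 1.99 Å at the transition state. The forecast of 2.05 Å for C3-C6 turned out 0.06 Å too long, which counts as a hit.

The oxygen side of the new ring has a C8-O2 distance of 1.99 Å. The forecast of 2.45 Å for C8-O2 turned out 0.46 Å too long. For comparison, the finished bonds come to a C3-C6 distance of 1.57 Å at the product end of the path and a C8-O2 distance of 1.46 Å.

Bond orders are Wiberg bond orders in the IAO basis, at B3LYP-D3(BJ)/def2-SVP. On that scale the saddle point has C3-C6 with a bond order of 0.50 at the transition state and C8-O2 with a bond order of 0.39. Inside partner A the transition state has C5-C7 with a bond order of 1.43, C3-C5 with a bond order of 1.29 and C7-C8 with a bond order of 1.38. Partner B at the transition state has C6-O2 with a bond order of 1.35. Put as progress, C3-C6 stands at 53% of its change in bond order, and C8-O2 stands at 42% of its change in bond order. On average the two forming bonds stand at 48% of their change in bond order. As for the look of the transition state overall, the blind forecast that the transition state would be central holds: this is a central transition state.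

Now the frontier orbitals of the two partners: the gap from the HOMO of partner A to the LUMO of partner B at B3LYP-D3(BJ)/def2-SVP, 4.5 eV, is smaller than the gap from the HOMO of partner B to the LUMO of partner A at B3LYP-D3(BJ)/def2-SVP, 5.7 eV.

The energy side is next. Unless something else is named, barriers are counted from the separated molecules and given in electronic energy, in the gas phase, at ωB97M-V/def2-TZVP//B3LYP-D3(BJ)/def2-SVP. Split the saddle point into its two partners: the electronic distortion energy of partner A at B3LYP-D3(BJ)/def2-SVP in the gas phase, 24.5 kcal/mol, is larger than that of partner B, 14.7 kcal/mol. Against that cost stands an electronic interaction energy of -25.3 kcal/mol between the two distorted partners at the transition state at B3LYP-D3(BJ)/def2-SVP in the gas phase. The 24.5 kcal/mol of electronic energy to distort partner A, the 14.7 kcal/mol of electronic energy to distort partner B and the electronic interaction energy of -25.3 kcal/mol between them add up to the barrier of 13.9 kcal/mol in electronic energy above the separated molecules at B3LYP-D3(BJ)/def2-SVP in the gas phase.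

Across the whole step the calculation has a reaction energy of -12.0 kcal/mol between the separate, relaxed molecules of the two sides, in electronic energy at ωB97M-V/def2-TZVP//B3LYP-D3(BJ)/def2-SVP in the gas phase. The climb itself is a barrier that comes to 17.2 kcal/mol above the separated molecules, in electronic energy at ωB97M-V/def2-TZVP//B3LYP-D3(BJ)/def2-SVP in the gas phase. The blind forecast of 27.0 kcal/mol for the barrier in electronic energy above the separated molecules at ωB97M-V/def2-TZVP//B3LYP-D3(BJ)/def2-SVP in the gas phase turned out 9.8 kcal/mol too high.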